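`C=C/[CH:2]=[CH:7]\[CH:3]=[CH:6]/[CH2:1]C1CCC1`

H1-C2 and H1-C1 are the two bonds to watch in `C=C/[CH:2]=[CH:7]\[CH:3]=[CH:6]/[CH2:1]C1CCC1>>C=C[CH2:2]/[CH:7]=[CH:3]\[CH:6]=[CH:1]\C1CCC1`: H1-C1 breaks and H1-C2 forms, and H1 travels from C1 to C2. Trace the chain that links those two carbons: C1, C6, C3, C7, C2. What happens to the carbons in between? Read it off the drawing. C7-C2 drops to a single bond, C6-C3 drops to a single bond, C3-C7 rises to a double bond and C1-C6 rises to a double bond.

Now the one change. The reaction you have just read carries a cyclobutyl group on C1. Its partner is `C=C/[CH:2]=[CH:7]\[CH:3]=[CH:6]/[CH2:1]COC>>C=C[CH2:2]/[CH:7]=[CH:3]\[CH:6]=[CH:1]\COC`, with a methoxymethyl group in that position and everything else unchanged. Where does the group sit relative to the reacting atoms? Directly on C1, the carbon that gives up H1. That leaves you with two questions. How high is the barrier in each member? And what do you find at the transition state, at the bond on C1 and at the bond on C2?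

Let us fix the terms for the energies: here the level is ωB97M-V/def2-TZVP//B3LYP-D3(BJ)/def2-SVP in the gas phase, energies are told in electronic energy and a barrier is measured from the reactant at its lowest located minimum, save where something else is named. How high, then? From the cyclobutyl member to the methoxymethyl member the barrier in electronic energy above the reactant at its lowest located minimum at ωB97M-V/def2-TZVP//B3LYP-D3(BJ)/def2-SVP in the gas phase goes down by 1.3 kcal/mol, from 41.9 kcal/mol to 40.6 kcal/mol.

Go on to the transition states, and take the bonds in turn. The bond orders are of Wiberg's kind, in the IAO basis, at B3LYP-D3(BJ)/def2-SVP. Begin on C1, where the group stands, and look at both distances from H1 in the cyclobutyl member: H1-C1 at the transition state of the cyclobutyl member, 1.43 Å, is shorter than H1-C2, 1.49 Å. Turn to the methoxymethyl member and measure H1 against C1 and C2 there: H1-C1 at the transition state of the methoxymethyl member, 1.43 Å, is shorter than H1-C2, 1.47 Å. How far has each bond come in this member? H1-C1 and H1-C2 are about equally far along at the transition state of the methoxymethyl member. Now set the two members side by side: the two members are about the same in the H1-C2 distance, the H1-C1 distance, the share of its change in bond order that H1-C2 has made and the share of its change in bond order that H1-C1 has made, all at the transition state. Where on the path does the saddle point lie? The transition state is central in both members.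

And where does the step end? The reaction energy in electronic energy between the reactant and the product, each at its lowest located minimum at ωB97M-V/def2-TZVP//B3LYP-D3(BJ)/def2-SVP in the gas phase for the cyclobutyl member, 2.6 kcal/mol, and that for the methoxymethyl member, 2.4 kcal/mol, are about the same.

Here is one more pair of barriers, for you to set beside the pair you met at the start: the barrier in electronic energy above the reactant at its lowest located minimum at B3LYP-D3(BJ)/def2-SVP in the gas phase for the cyclobutyl member, 39.7 kcal/mol, is higher than that for the methoxymethyl member, 38.3 kcal/mol.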